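The forecaster had before it only the drawn structures, the list of bonds that change, and the method to be used; no energy, no length and no bond order of the calculation was available to it. The reactant `CC=[C:8]1[O:9][O:7]1` is a three-membered ring made of C8, O9 and O7, and C8 also carries a double bond to the carbon chain outside the ring. The product `CC=[C:8]=[O+:9][O-:7]` is open: the oxygen-oxygen bond is kept, O9 bears a formal positive charge and O7 a formal negative one. In the labelled form the step reads `CC=[C:8]1[O:9][O:7]1>>CC=[C:8]=[O+:9][O-:7]`. C8-O7 breaks, and no new bond forms.

The forecaster reasoned that the barrier would be paid by stretching a single carbon-oxygen bond. It expected part of that cost to be returned by the opening of the small ring and by a lone pair on O9 being pushed toward C8. The forecaster thought that a ring carbon with an exocyclic double bond should be uncomfortable in the closed form. It also expected the cumulated product to be an uneasy arrangement, and it expected the barrier to lie somewhat above the reaction energy. A step that only cleaves a bond and costs energy should, the forecaster argued, have a transition state like the open product. The breaking bond was therefore expected to be stretched well beyond a normal single bond.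

Geometry comes before energy. The optimised ring starts with C8-O7 at 1.34 Å at the reactant end of the path, and the saddle point has C8-O7 at 1.99 Å at the transition state. On this distance, the forecast of 1.98 Å for C8-O7 is 0.01 Å shorter than the calculated value and counts as a hit.

How much bonding remains can be asked next; bond orders are Wiberg bond orders in the IAO basis and charges are IAO charges, at B3LYP-D3(BJ)/def2-SVP. The saddle point shows C8-O7 with a bond order of 0.28 at the transition state and C8-O9 with a bond order of 1.60. In the computed path, C8-O7 stands at 97% of its change in bond order, and along the path the bonds change in one stage. The charges can be followed on the two atoms of the breaking bond. The closed ring carries -0.17 e on O7 at the reactant end of the path and 0.41 e on C8. The calculation then assigns -0.40 e on O7 at the transition state and 0.45 e on C8. Regarding the place of the saddle point along the path, the blind forecast that the transition state would be late holds: the transition state is late.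

What remains is the cost of the step. For what follows, energies are given in electronic energy at ωB97M-V/def2-TZVP//B3LYP-D3(BJ)/def2-SVP in the gas phase, unless something else is named, and a barrier is counted from the minimum at the reactant end of the path. The two minima are separated by a reaction energy of 41.6 kcal/mol in electronic energy between the minima at the two ends of the path at ωB97M-V/def2-TZVP//B3LYP-D3(BJ)/def2-SVP in the gas phase. The ring opening itself is computed to have a 48.3 kcal/mol barrier in electronic energy above the minimum at the reactant end of the path at ωB97M-V/def2-TZVP//B3LYP-D3(BJ)/def2-SVP in the gas phase. The blind forecast of 24.0 kcal/mol for the barrier in electronic energy above the minimum at the reactant end of the path at ωB97M-V/def2-TZVP//B3LYP-D3(BJ)/def2-SVP in the gas phase lies 24.3 kcal/mol under the calculated value.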